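The molecule holds three rings. A triazole ring and a benzene ring are joined by a single bond, and an amide on the triazole leads to a third ring, a benzene bearing ethoxy and methyl groups: `c1(Cl)[c:4]([CH3:7])[c:6]([cH:2]cc1)-[n:8]1[n:9]nc(C(Nc2c(cccc2OCC)C)=O)[c:5]1[CH3:1]`. The moving part is N8-C6, the bond from the triazole nitrogen N8 to the benzene carbon C6, and a chlorine sits on the carbon beside C4. The question asks how this bond turns and what the turn costs.

The step is the passage of two linked aromatic rings through a common plane. Next to the axis, N9 is bare, C5 bears a methyl group, C2 bears a hydrogen and C4 bears a methyl group. Energies and coordinates were computed with OrbMol v2, which is a neural network potential. In the flat form C5 lines up with C2, and N9 with C4. The passage with C5 facing C4 was not computed.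

The forecaster first picked out the methyls on C5 and C4 as the real obstacles, the groups that forced the twist, with only a hydrogen on C2 and a bare nitrogen at N9 beside them. It judged this passage the kinder path, because each methyl met a small partner, the C5 methyl the hydrogen on C2 and the C4 methyl the lone pair of N9, while methyl against methyl would cost far more. The outward splay of the triazole ring, it reasoned, opened the gap on both sides and softened the contacts compared with a biaryl built from benzene rings alone. It thought the C4 methyl against N9 might even attract faintly through its hydrogens, leaving the C5 methyl against the hydrogen on C2 as the main penalty. Bending of bond angles was counted on to relieve the top further, and the conjugation regained in the flat form was judged too weak across this nitrogen-carbon link to offset much. It concluded that the start was strongly twisted yet short of perpendicular, and that the barrier was modest.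

The potential was trained to match ωB97M-V/def2-TZVPD. The twist of one ring against the other is about 75° at the outset, 0° at the top and about 80° at the finish. The guess for the twist at the start, 74°, lay about 1° too narrow. The measure is gas-phase electronic energy, from the starting minimum, unless noted. The path requires a climb of 10.8 kcal/mol in electronic energy to the saddle point. The path began from a single starting conformer. The forecast of 5.0 kcal/mol for the barrier in electronic energy turned out 5.8 kcal/mol too low. The thermal treatment gives 13.4 kcal/mol as the free energy of activation at 298 K (Grimme's treatment of low modes).

The geometry of the saddle point reads as follows. The torsion C5-N8-C6-C4 is 180° at the top. Where C5 passes C2, H1···H2 closes to 2.01 Å at the top. Where N9 passes C4, N9···H7 closes to 2.44 Å at the top. N8-C6 passes from 1.43 Å through 1.44 Å at the top to 1.43 Å. At the top the angle N8-C6-C4 comes to 122°; it is 119° at the outset and 119° at the finish.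

The end points remain to be compared. The end minus the start comes to 0.0 kcal/mol in electronic energy, and the two count as level. The free energy of the step at 298 K comes to -0.1 kcal/mol.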